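Every bond stays put across this step, and both ends carry the same drawing. Here it is: `[CH2:2]1[C@H:4]([CH2:5]NC(=O)c2cc(ccc2OCC(F)(F)F)OCC(F)(F)F)[N:7](C=O)[CH2:6][CH2:1][CH2:3]1`. I walk the moving part first: C6-C1-C3-C2-C4-N7, and N7 closes back to C6. N7 carries the formyl group. C4 carries the arm through C5, and that arm runs on to an amide and a benzene ring with its trifluoroethoxy groups. The motion is a piperidine ring leaving its chair. The chair is the one in which C5 on C4 is axial. The ring begins as a chair and finishes as a twist-boat. OrbMol v2 (a neural network potential) gave both energies and geometries.

The forecaster began at N7, reasoning that the formyl group kept this nitrogen nearly flat and held C4 and C6 near the formyl plane. That removed some of the torsional cost an all-carbon ring pays on leaving its chair, and the torsions around N7 were already flattened before the crest, which put the barrier a little below that of plain cyclohexane. The axial C5 looked like a sound start, since an equatorial C5 would have clashed with the formyl group, though its contacts with the axial hydrogens on C3 and C6 carried a modest penalty. Twisting promised to relieve those contacts while a pseudo-axial arm still avoided the formyl group, which placed the twist-boat nearer the chair than in cyclohexane. The side-chain amide hydrogen was probably held by the neighbouring ortho ether oxygen and perhaps reached the formyl oxygen too. The flexible arm seemed able to keep most of these contacts, which added only a small cost.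

How does the ring pucker along the way? The ring's puckering amplitude is 0.54 Å in the chair, 0.54 Å in the transition state and 0.73 Å in the twist-boat. What about N7? The total of the bond angles around N7 goes from about 360° in the chair to 360° in the transition state and to about 360° in the twist-boat. Counting starts at the starting minimum, in gas-phase electronic energy. The crest is a saddle point 10.3 kcal/mol above the start. The barrier comes from one starting conformer. The end lies 4.7 kcal/mol above the start. That leaves 5.6 kcal/mol for the reverse step. Now I check the forecast. The forecast of 9.5 kcal/mol for the barrier lay 0.8 kcal/mol too low. For end minus start the forecast stood at 4.0 kcal/mol, 0.7 kcal/mol too low. The potential mimics ωB97M-V in def2-TZVPD. I note the limits. Whether this chair is the lower of the two was not computed. The step ends before the inverted chair, which was left out.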